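On seeing `C[S:4][O:1][CH2:8][C:3]#[C:5]c1ccoc1>>C[S@@:4](=[O:1])[C:5](c1ccoc1)=[C:3]=[CH2:8]`, the forecaster thought of one cyclic motion in which sulfur reaches the far alkyne carbon as the carbon-oxygen bond opens.

The step drawn here, read from left to right, is a [2,3]-sigmatropic rearrangement of a propargylic sulfenate to an allenyl sulfoxide.

What do the structures themselves show? On the left, S4 carries a methyl group and is joined to O1, and O1 is joined to the methylene carbon C8. C8 is joined to C3, C3 is triply bonded to C5, and C5 bears the furan ring. On the right, S4 holds O1 by a double bond and is joined to C5, while C3 stands between double bonds to C5 and C8. C5-S4 forms and C8-O1 breaks in the same step. The reacting atoms O1, S4, C5, C3 and C8 form a ring of five atoms at the transition state.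

What should the step cost, and what should its transition state look like? The forecaster reasoned that the methyl group on sulfur was small and left the approach open. It thought that the furan ring on C5 would help the bond to S4 form. The forecaster reasoned that C8 had no substituent to stabilize a developing cation. It concluded that the loss of C8-O1 had to stay coupled to the growth of C5-S4. The forecaster judged the step strongly downhill, because it pictured weak single bonds traded for a strong sulfoxide bond and a conjugated allene. The forecaster concluded that this step should have an early transition state with a reactant-like geometry. It guessed a barrier and a length for each of C5-S4 and C8-O1 to go with that geometry.

What does the energy of the step come to? The scale comes in here: energies are given in electronic energy at ωB97M-V/def2-TZVP//B3LYP-D3(BJ)/def2-SVP in the gas phase and a barrier is counted from the reactant at its lowest located minimum, unless something else is named. For the whole step, the calculation arrives at a reaction energy that comes to -2.2 kcal/mol in electronic energy between the reactant and the product, each at its lowest located minimum at ωB97M-V/def2-TZVP//B3LYP-D3(BJ)/def2-SVP in the gas phase. At this level, the reactant and the product lie closer in energy than the forecaster's guess of a strongly downhill step implied.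

How high is the pass between the two ends? The climb comes out as a 23.5 kcal/mol barrier in electronic energy above the reactant at its lowest located minimum at ωB97M-V/def2-TZVP//B3LYP-D3(BJ)/def2-SVP in the gas phase. The blind forecast of 22.0 kcal/mol for the barrier in electronic energy above the reactant at its lowest located minimum at ωB97M-V/def2-TZVP//B3LYP-D3(BJ)/def2-SVP in the gas phase proved 1.5 kcal/mol too low, which counts as a hit.

Where does the new bond stand at the top of the pass? It finishes the path with C5-S4 measuring 1.87 Å at the product end of the path. The optimised structure at the top has C5-S4 measuring 2.33 Å at the transition state. The forecast of 2.35 Å for C5-S4 proved 0.02 Å too long, which counts as a hit.

And the bond that breaks? It starts out with C8-O1 measuring 1.43 Å at the reactant end of the path. At the top of the path stands C8-O1 measuring 1.96 Å at the transition state. The forecast of 1.95 Å for C8-O1 proved 0.01 Å too short, which counts as a hit.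

One question remains: the look of the transition state. Bond orders are Wiberg bond orders in the IAO basis and charges are IAO charges, at B3LYP-D3(BJ)/def2-SVP. On sulfur, the path starts from a charge of 0.32 e on S4 at the reactant end of the path and reaches a charge of 0.69 e on S4 at the transition state. Its oxygen partner starts from a charge of -0.50 e on O1 at the reactant end of the path and reaches a charge of -0.66 e on O1 at the transition state. The two bonds drawn as changing show C5-S4 with a bond order of 0.37 and C8-O1 with a bond order of 0.43. The three other bonds of the ring show C3-C8 with a bond order of 1.46, O1-S4 with a bond order of 1.15 and C5-C3 with a bond order of 2.24. In the calculation, along the path the bonds change in one stage. C5-S4 has covered 48% of the way to its product bond order at the transition state. C8-O1 has covered 56% of the way to its product bond order. The two forming and breaking bonds have made 52% of their change in bond order on average. The blind forecast that the transition state would be early does not hold: the transition state is central.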